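A: Start at the reactant end, with every bond of the ring intact. `COc1cccc(-[n:2]2[n:6][n:3][c:8](C)[n:1]2)c1` is a five-membered ring of four nitrogens and one carbon. N2 carries the aryl ring with its methoxy group, C8 carries the methyl group, and the ring runs from N2 through N6, N3, C8 and N1 back to N2.

B: And the reaction as drawn?

A: It is `COc1cccc(-[n:2]2[n:6][n:3][c:8](C)[n:1]2)c1>>COc1cccc([N-:2][N+:1]#[C:8]C)c1.[N:6]#[N:3]`. As drawn, from left to right, this step is a loss of dinitrogen from a 2,5-disubstituted tetrazole to a nitrile imine.

B: Read the bonds off for me. Which ones must go?

A: Two ring bonds must break, C8-N3 and N2-N6. They share no atom. N6 and N3 are neighbours in the ring, and the two breaking bonds stand on either side of that pair.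

B: What remains of the ring?

A: A chain of three atoms, N2, N1 and C8. That chain is `COc1cccc([N-:2][N+:1]#[C:8]C)c1`: N2 still carries the aryl ring and bears a formal negative charge, N1 bears a formal positive charge, and C8 still has its methyl group. N1 and C8 are drawn with a triple bond between them. The other two ring atoms, N6 and N3, stay joined and leave as `[N:6]#[N:3]`.

B: So two bonds have to go in one reaction. That leaves several things open. How many stages does the path have? Do the two bonds change together or one after the other? And where along the path does the transition state lie?

A: The stages are quickly answered: the path has a single stage.

B: What are the conventions for the numbers to come?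

A: Barriers are counted from the minimum at the reactant end of the path; unless something else is named they are given in electronic energy, in the gas phase, at B3LYP-D3(BJ)/def2-SVP. For the bonds, the charges are IAO charges and the bond orders are of Wiberg's kind, in the IAO basis.

B: Where do we look on the way up?

A: At the two breaking ring bonds, C8-N3 and N2-N6, and at the energy beside them. In the calculation, 52% into the stretch of the path in which the bonds change, the electronic energy at B3LYP-D3(BJ)/def2-SVP in the gas phase stands at 38.0 kcal/mol above the minimum at the reactant end of the path; C8-N3 is 1.64 Å long (bond order 0.73), N2-N6 is 2.13 Å long (0.40).

B: Do those two bonds change together or one after the other?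

A: Compare the midpoints of the two changes. N2-N6 is half changed at 32% of the stretch of the path in which the bonds change, and C8-N3 is half changed at 54% of that stretch. As for their order, along the path C8-N3 lags behind N2-N6.

B: Where does the transition state lie?

A: The transition state lies at 59% of the stretch of the path in which the bonds change. Judged by how far the bond changes have come, the transition state is late.

B: And how high is it?

A: The calculation gives a barrier in electronic energy above the minimum at the reactant end of the path at B3LYP-D3(BJ)/def2-SVP in the gas phase that comes to 39.3 kcal/mol. Beside it stands a barrier in electronic energy above the minimum at the reactant end of the path at ωB97M-V/def2-TZVP//B3LYP-D3(BJ)/def2-SVP in the gas phase that comes to 46.8 kcal/mol.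

B: Now take the same two ring bonds past the saddle point. What do they look like there?

A: On the computed path, 74% into the stretch of the path in which the bonds change, the electronic energy at B3LYP-D3(BJ)/def2-SVP in the gas phase stands at 35.7 kcal/mol above the minimum at the reactant end of the path; C8-N3 is 2.04 Å long (bond order 0.26), N2-N6 is 2.29 Å long (0.18). The point at 74% of that stretch is not the path's end: its energy stands 17.3 kcal/mol above the minimum at the product end of the path. The reaction as drawn has an 18.4 kcal/mol reaction energy in electronic energy between the minima at the two ends of the path at B3LYP-D3(BJ)/def2-SVP in the gas phase.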